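Before any energy enters, what does the drawing itself show? The step as drawn is `C[C@@:7]12C[C@@H](C(F)(F)C(F)(F)F)[C@@H:9]([CH:2]=[N:3]1)[N:4]=[N:1]2>>C[C:7]1=[N:3][CH:2]=[CH:9][C@H](C(F)(F)C(F)(F)F)C1.[N:4]#[N:1]`. On the left, two bridgehead atoms, C7 and C9, are joined by three bridges of two atoms each: N1 with N4, N3 with C2, and a methylene with the ring carbon bonded to it. C7 carries the methyl group. The pentafluoroethyl group stands on the ring carbon bonded to C9, and C9 itself carries a hydrogen.

Which bonds have to change? C7-N1 breaks and N4-C9 breaks. N1-N4 becomes the triple bond of dinitrogen, which leaves as a molecule of its own. In the remaining framework, C7-N3 rises to a double bond, C9-C2 rises to a double bond, and C2-N3 drops to a single bond. The ring left behind holds six atoms. As drawn, from left to right, this step is a retro-Diels-Alder loss of dinitrogen from the bicyclic adduct of an azine and an alkene.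

What has to be known next is the height of the saddle point on this path, and a sceptic asks at once whose height that is. The saddle point and the minima on both sides were optimised at B3LYP-D3(BJ)/def2-SVP; every other level here is a single point on those geometries. Two questions are open. What barrier does each level give? And how far does each of those numbers stand from the one at the level of the geometry?

The setting, unless another is named: electronic energy, B3LYP-D3(BJ)/def2-SVP, the gas phase; a barrier is measured from the reactant at its lowest located minimum. The starting figure for this saddle point is a 7.0 kcal/mol barrier at B3LYP-D3(BJ)/def2-SVP in the gas phase, in electronic energy, above the reactant at its lowest located minimum. What do the single points say? The calculation gives a 6.6 kcal/mol barrier at B3LYP/def2-SVP//B3LYP-D3(BJ)/def2-SVP in the gas phase, in electronic energy, above the reactant at its lowest located minimum. Next comes a 9.2 kcal/mol barrier at M06-2X/6-311+G(d,p)//B3LYP-D3(BJ)/def2-SVP in the gas phase, in electronic energy, above the reactant at its lowest located minimum. The following two entries are a 10.6 kcal/mol barrier at ωB97X-D/6-311+G(d,p)//B3LYP-D3(BJ)/def2-SVP in the gas phase, in electronic energy, above the reactant at its lowest located minimum and a 10.3 kcal/mol barrier at ωB97X-D/def2-TZVP//B3LYP-D3(BJ)/def2-SVP in the gas phase, in electronic energy, above the reactant at its lowest located minimum. The last single point yields a 10.3 kcal/mol barrier at ωB97M-V/def2-TZVP//B3LYP-D3(BJ)/def2-SVP in the gas phase, in electronic energy, above the reactant at its lowest located minimum.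

And the two ends of the step, taken as separate molecules? The starting figure here is a -32.3 kcal/mol reaction energy at B3LYP-D3(BJ)/def2-SVP in the gas phase, in electronic energy, between the separate, relaxed molecules of the two sides. The single points bring a -37.6 kcal/mol reaction energy at B3LYP/def2-SVP//B3LYP-D3(BJ)/def2-SVP in the gas phase, in electronic energy, between the separate, relaxed molecules of the two sides, and then a -35.7 kcal/mol reaction energy at M06-2X/6-311+G(d,p)//B3LYP-D3(BJ)/def2-SVP in the gas phase, in electronic energy, between the separate, relaxed molecules of the two sides. After these stand a -34.5 kcal/mol reaction energy at ωB97X-D/6-311+G(d,p)//B3LYP-D3(BJ)/def2-SVP in the gas phase, in electronic energy, between the separate, relaxed molecules of the two sides and a -36.3 kcal/mol reaction energy at ωB97X-D/def2-TZVP//B3LYP-D3(BJ)/def2-SVP in the gas phase, in electronic energy, between the separate, relaxed molecules of the two sides. The last entry is a -35.4 kcal/mol reaction energy at ωB97M-V/def2-TZVP//B3LYP-D3(BJ)/def2-SVP in the gas phase, in electronic energy, between the separate, relaxed molecules of the two sides.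

That leaves the second question, asked of the barrier one level at a time. What separates the two B3LYP entries? In electronic energy in the gas phase, the change from B3LYP-D3(BJ)/def2-SVP to B3LYP/def2-SVP//B3LYP-D3(BJ)/def2-SVP moves the barrier, counted from the reactant at its lowest located minimum, by 0.4 kcal/mol, which counts as about the same. What of the next single point? In electronic energy in the gas phase, the change from B3LYP-D3(BJ)/def2-SVP to M06-2X/6-311+G(d,p)//B3LYP-D3(BJ)/def2-SVP raises the barrier, counted from the reactant at its lowest located minimum, by 2.2 kcal/mol. And the one behind it? In electronic energy in the gas phase, the change from B3LYP-D3(BJ)/def2-SVP to ωB97X-D/6-311+G(d,p)//B3LYP-D3(BJ)/def2-SVP raises the barrier, counted from the reactant at its lowest located minimum, by 3.6 kcal/mol. What happens on the change of basis set? In electronic energy in the gas phase, the change from B3LYP-D3(BJ)/def2-SVP to ωB97X-D/def2-TZVP//B3LYP-D3(BJ)/def2-SVP raises the barrier, counted from the reactant at its lowest located minimum, by 3.3 kcal/mol. One level remains to be asked about. In electronic energy in the gas phase, the change from B3LYP-D3(BJ)/def2-SVP to ωB97M-V/def2-TZVP//B3LYP-D3(BJ)/def2-SVP raises the barrier, counted from the reactant at its lowest located minimum, by 3.3 kcal/mol.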